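I start from what is drawn. The 2-chlorophenyl member is `F/[CH:8]=[CH:5]/[CH:2]=[CH2:1].Clc1ccccc1[CH:9]=[O:4]>>F[C@@H:8]1[CH:5]=[CH:2][CH2:1][O:4][C@@H:9]1c1ccccc1Cl`. The diene is `F/[CH:8]=[CH:5]/[CH:2]=[CH2:1]`, with fluorine on C8 and a bare methylene end at C1. The aldehyde carbon is C9, and its oxygen is O4. Two bonds form: C8-C9 and C1-O4. C5-C2 rises to a double bond. C8-C5, C2-C1 and C9-O4 each drop to a single bond. At the transition state the reacting atoms form a ring of six atoms, endo.

The second member keeps that diene and takes the aldehyde `[O:4]=[CH:9]C1OCCO1`. One thing changes: the group on C9. I note the place. C9 is an atom that takes on a new bond.

The forecaster reasoned that the barrier should depend on how strongly the group on C9 pulls electron density out of the carbonyl. It reasoned that the 1,3-dioxolan-2-yl group would withdraw through its two oxygens and would give up no conjugation when C9 turns tetrahedral. The forecaster expected the aryl ring to stabilize the starting aldehyde and to surrender part of that conjugation at the transition state. It expected the ortho chlorine to help a little. The forecaster concluded that the 1,3-dioxolan-2-yl member should have the lower barrier. It also guessed a size for the gap between the two.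

Energies are given in electronic energy at ωB97M-V/def2-TZVP//B3LYP-D3(BJ)/def2-SVP in the gas phase and a barrier is counted from the separated molecules, unless something else is named. The blind forecast that the 1,3-dioxolan-2-yl member would have the lower barrier holds: the barrier in electronic energy above the separated molecules at ωB97M-V/def2-TZVP//B3LYP-D3(BJ)/def2-SVP in the gas phase for the 2-chlorophenyl member, 25.7 kcal/mol, is higher than that for the 1,3-dioxolan-2-yl member, 20.8 kcal/mol. On the size of the gap, the blind forecast of 3.0 kcal/mol for the gap by which the 1,3-dioxolan-2-yl member would lie below the other, both barriers taken in electronic energy above the separated molecules at ωB97M-V/def2-TZVP//B3LYP-D3(BJ)/def2-SVP in the gas phase, came out 1.9 kcal/mol too small, which counts as a hit. I fix the effect of the group on C9 now: the barrier in electronic energy above the separated molecules at ωB97M-V/def2-TZVP//B3LYP-D3(BJ)/def2-SVP in the gas phase of the 1,3-dioxolan-2-yl member lies 4.9 kcal/mol below that of the 2-chlorophenyl member.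

Now I go inside each transition state. Bond orders are Wiberg bond orders in the IAO basis and charges are IAO charges, at B3LYP-D3(BJ)/def2-SVP. I ask about C8-C9, the bond at the changed carbon. Then I ask about C1-O4. At the transition state of the 2-chlorophenyl member, C1-O4 and C8-C9 are about equally far along. For the balance between the two forming bonds across the pair, the synchronicity at the transition state of the 2-chlorophenyl member, 0.97, is larger than that at the transition state of the 1,3-dioxolan-2-yl member, 0.83. The two members are about the same in the mean share of their change in bond order that the two forming bonds have made, the charge on C8 and the charge on C9, all at the transition state. The transition state is central in both members.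

Next I look at the carbonyl oxygen, where the charge on O4 at the transition state of the 1,3-dioxolan-2-yl member, -0.46 e, is more negative than that at the transition state of the 2-chlorophenyl member, -0.42 e. Its new partner is C1. There I read a charge of -0.12 e on C1 at the transition state of the 2-chlorophenyl member, and beside it a charge of -0.14 e on C1 at the transition state of the 1,3-dioxolan-2-yl member.

Where does the step end? The reaction energy in electronic energy between the separate, relaxed molecules of the two sides at ωB97M-V/def2-TZVP//B3LYP-D3(BJ)/def2-SVP in the gas phase for the 1,3-dioxolan-2-yl member, -28.9 kcal/mol, is lower than that for the 2-chlorophenyl member, -26.3 kcal/mol. I close with a second pair of barriers, where the barrier in electronic energy above the separated molecules at B3LYP-D3(BJ)/def2-SVP in the gas phase for the 1,3-dioxolan-2-yl member, 14.0 kcal/mol, is lower than that for the 2-chlorophenyl member, 19.9 kcal/mol.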